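How far apart do four paths lie that make and break the very same bonds?

The reactant is `CO[C:4]([O:9][C@@H:2](c1cccnc1)[CH:8]=[CH2:5])=[CH2:7]`. C2 carries the pyridine ring, the vinyl group and the oxygen O9. O9 is bonded to C4, which holds a methoxy group and the methylene end C7. Drawn out for one of the paths, the change is `CO[C:4]([O:9][C@@H:2](c1cccnc1)[CH:8]=[CH2:5])=[CH2:7]>>CO[C:4](=[O:9])[CH2:7][CH2:5]/[CH:8]=[CH:2]/c1cccnc1`. C7-C5 forms and O9-C2 breaks. In the same step, C4-O9 rises to a double bond, C8-C5 drops to a single bond, C2-C8 rises to a double bond and C7-C4 drops to a single bond. C4 ends as the carbon of the ester group, and the pyridine ring stands on the new alkene.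

In what do the paths differ, if the bonds are the same? They differ in two names. At the transition state the reacting atoms form a ring of six atoms, boat or chair, and the product is the E-alkene `COC(=O)CC/C=C/c1cccnc1` or the Z-alkene `COC(=O)CC/C=C\c1cccnc1`. The two names combine into four paths: boat E-alkene, boat Z-alkene, chair Z-alkene and chair E-alkene.

What do the four saddle points look like in the two bonds drawn as changing? The optimised structures have lengths of 2.77 Å for C7-C5 and 1.88 Å for O9-C2 at the transition state of the boat E-alkene path, and lengths of 2.66 Å for C7-C5 and 1.89 Å for O9-C2 at the transition state of the boat Z-alkene path. Their chair counterparts have lengths of 2.62 Å for C7-C5 and 1.86 Å for O9-C2 at the transition state of the chair Z-alkene path, and lengths of 2.63 Å for C7-C5 and 1.87 Å for O9-C2 at the transition state of the chair E-alkene path.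

How high is each barrier? Unless something else is named, barriers are counted from the reactant at its lowest located minimum and given in electronic energy, in the gas phase, at ωB97M-V/def2-TZVP//B3LYP-D3(BJ)/def2-SVP. In rising order of the barrier in electronic energy above the reactant at its lowest located minimum at ωB97M-V/def2-TZVP//B3LYP-D3(BJ)/def2-SVP in the gas phase: the chair E-alkene path, 22.9 kcal/mol; the boat E-alkene path, 25.2 kcal/mol; the chair Z-alkene path, 27.0 kcal/mol, and the boat Z-alkene path, 27.7 kcal/mol, about the same. The four paths span a range of 4.8 kcal/mol between the lowest and the highest value of the barrier in electronic energy above the reactant at its lowest located minimum at ωB97M-V/def2-TZVP//B3LYP-D3(BJ)/def2-SVP in the gas phase in the series.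

What does the ring shape do when the alkene is the same? Take the two ring shapes with the E-alkene product: the barrier in electronic energy above the reactant at its lowest located minimum at ωB97M-V/def2-TZVP//B3LYP-D3(BJ)/def2-SVP in the gas phase of the chair E-alkene path lies 2.3 kcal/mol below that of the boat E-alkene path. The chair E-alkene path is favoured over the boat E-alkene path, of the paths computed.

And the alkene geometry, when the ring shape is the same? For the chair pair, the barrier in electronic energy above the reactant at its lowest located minimum at ωB97M-V/def2-TZVP//B3LYP-D3(BJ)/def2-SVP in the gas phase of the chair E-alkene path lies 4.1 kcal/mol below that of the chair Z-alkene path. In one pair that differs in both names, the barrier in electronic energy above the reactant at its lowest located minimum at ωB97M-V/def2-TZVP//B3LYP-D3(BJ)/def2-SVP in the gas phase of the boat Z-alkene path lies 4.8 kcal/mol above that of the chair E-alkene path.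

By bond order is meant the Wiberg bond order in the IAO basis, by charge the IAO charge, at B3LYP-D3(BJ)/def2-SVP. Which of the two drawn bonds has come further at the saddle points? At the transition state of the boat E-alkene path, O9-C2 is further along than C7-C5, and O9-C2 is further along than C7-C5 at the transition state of the boat Z-alkene path. At the transition state of the chair E-alkene path, O9-C2 is further along than C7-C5, and O9-C2 is further along than C7-C5 at the transition state of the chair Z-alkene path. As for the place of the saddle point on the path, the transition state is early in all four paths.

What charges do the reacting atoms carry in the E-alkene pair? O9 and C2 are the ends of the breaking bond. The calculation places -0.46 e on O9 at the transition state of the boat E-alkene path and 0.03 e on C2. The same two atoms carry -0.45 e on O9 at the transition state of the chair E-alkene path and 0.03 e on C2. C7 and C5 are the ends of the forming bond, with -0.38 e on C7 at the transition state of the boat E-alkene path and -0.22 e on C5. The chair counterpart has -0.37 e on C7 at the transition state of the chair E-alkene path and -0.23 e on C5.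

Now the products. In rising order of the reaction energy in electronic energy between the reactant and the product, each at its lowest located minimum at ωB97M-V/def2-TZVP//B3LYP-D3(BJ)/def2-SVP in the gas phase: the boat E-alkene path, -37.8 kcal/mol, and the chair E-alkene path, -37.8 kcal/mol, about the same; the boat Z-alkene path, -36.4 kcal/mol, and the chair Z-alkene path, -36.4 kcal/mol, about the same.

Does the reaction energy go along with the barrier among these four paths?

Among the four paths, in every pair that differs in both, the lower barrier in electronic energy above the reactant at its lowest located minimum at ωB97M-V/def2-TZVP//B3LYP-D3(BJ)/def2-SVP in the gas phase goes with the lower reaction energy between the reactant and the product, each at its lowest located minimum; in one further pair the barrier differs though the reaction energy does not.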